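`C[C:8](C)=[CH2:1].C[C:3](=[O:10])[O:6][OH:4]`

Two methyl groups sit on C8, and C8 carries a double bond to C1, a methylene end with two hydrogens. In the second molecule a methyl group sits on C3, which carries a double bond to O10 and a single bond to O6; O6 is joined to O4, and O4 carries H4. The reaction as drawn is `C[C:8](C)=[CH2:1].C[C:3](=[O:10])[O:6][OH:4]>>C[C:8]1(C)[CH2:1][O:4]1.C[C:3]([OH:10])=[O:6]`.

What must change at the carbons? The alkene `[CH2:1]=[C:8](C)C` gives up its double bond, and the product `C[C:8]1(C)[CH2:1][O:4]1` holds a three-membered ring of two carbons and one oxygen. That oxygen is O4, the end atom of the peroxide chain in `C[C:3](=[O:10])[O:6][OH:4]`. C1-O4 forms and C8-O4 forms. O4-O6 breaks, and O4 leaves the second molecule.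

Where does the hydrogen go? In the product, O4 has two carbon neighbours and no hydrogen, so O4-H4 breaks. In the second product `C[C:3](=[O:6])[OH:10]`, the former H4 stands on O10. H4-O10 forms.

What becomes of the group on C3? In the reactant, O10 is the doubly bound oxygen on C3 and O6 the singly bound one; in the product these roles are exchanged. C3-O10 drops to a single bond. O6-C3 rises to a double bond. All of these changes belong to the same step.

How high is the barrier of this step?

Each number in a solvent rests on single points at the gas-phase geometries, in electronic energy at B3LYP-D3(BJ)/def2-SVP, and is set against the gas phase; the barrier is counted from the complex of the two partners; up to 0.5 kcal/mol counts as about the same. At the saddle point of this step, the calculation finds a barrier of 17.7 kcal/mol in the gas phase. For acetonitrile, the conductor-like model lowers the barrier by 3.7 kcal/mol; SMD lowers it by 2.7 kcal/mol. For toluene, the conductor-like model lowers the barrier by 2.0 kcal/mol; SMD lowers it by 1.4 kcal/mol. In the conductor-like model the barrier comes out 1.7 kcal/mol lower in acetonitrile than in toluene.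

By charge is meant the IAO charge. The named atoms are C1 and C8 of the double bond, C3, O10, O6 and O4 of the second molecule, and H4 on O4; at them C1-O4, C8-O4 and H4-O10 form, O4-H4 and O4-O6 break, C1-C8 and C3-O10 drop to single bonds, and O6-C3 rises to a double bond. The named atoms bear 0.27 e more charge, whatever its sign, at the transition state than at the reactant end of the path. Take 100 steps computed alike whose named atoms bear over 0.10 e more charge, signs aside, at the transition state: acetonitrile in the conductor-like model lowers the barrier in 64 of them, leaves it about the same in 20 and raises it in 16; this step is among the 64 with the lower barrier; in SMD acetonitrile lowers this step's barrier.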